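Student: When somebody quotes the barrier of this hydrogen shift, which number is meant?

Tutor: Let us begin with the molecule as drawn, `Fc1ccccc1[C:8](=[CH2:9])/[CH:1]=[CH:6]\[CH3:4]`. C8 carries the fluorophenyl ring and is doubly bonded to the terminal methylene carbon C9. C8 is also joined to C1, C1 is doubly bonded to C6, and C6 bears the methyl carbon C4, one of whose hydrogens is H4. In the product, `Fc1ccccc1/[C:8]([CH3:9])=[CH:1]/[CH:6]=[CH2:4]`, that hydrogen sits on C9. So H4-C4 breaks and H4-C9 forms. Along the carbon chain, C4-C6 rises to a double bond, C6-C1 drops to a single bond, C1-C8 rises to a double bond, and C8-C9 drops to a single bond. One molecule goes in and one molecule comes out.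

How high is the saddle point of this step, and how does the answer depend on the kind of energy that is quoted? To give any number a convention is needed: the level is ωB97M-V/def2-TZVP//B3LYP-D3(BJ)/def2-SVP in the gas phase and the energies are given in electronic energy, unless something else is named; a barrier is counted from the reactant at its lowest located minimum. Under that convention the calculation finds a 36.9 kcal/mol barrier in electronic energy above the reactant at its lowest located minimum at ωB97M-V/def2-TZVP//B3LYP-D3(BJ)/def2-SVP in the gas phase.

Now walk through the kinds of energy one by one. With the vibrational ground state included, going from electronic energy to electronic energy with zero-point energy at B3LYP-D3(BJ)/def2-SVP in the gas phase lowers the barrier, counted from the reactant at its lowest located minimum, by 2.6 kcal/mol. The computed value then is a 34.3 kcal/mol barrier in electronic energy with zero-point energy above the reactant at its lowest located minimum at ωB97M-V/def2-TZVP//B3LYP-D3(BJ)/def2-SVP in the gas phase. Next come the thermal terms, and here going from electronic energy to enthalpy at B3LYP-D3(BJ)/def2-SVP in the gas phase lowers the barrier, counted from the reactant at its lowest located minimum, by 3.3 kcal/mol. That leaves a 33.6 kcal/mol barrier in enthalpy above the reactant at its lowest located minimum at ωB97M-V/def2-TZVP//B3LYP-D3(BJ)/def2-SVP in the gas phase. What happens on the way to free energy? In the harmonic treatment, going from electronic energy to free energy (harmonic, 1 atm) at B3LYP-D3(BJ)/def2-SVP in the gas phase lowers the barrier, counted from the reactant at its lowest located minimum, by 1.6 kcal/mol, and the saddle point stands at a 35.3 kcal/mol barrier in free energy (harmonic, 1 atm) above the reactant at its lowest located minimum at ωB97M-V/def2-TZVP//B3LYP-D3(BJ)/def2-SVP in the gas phase.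

Soft vibrations can be handled in another way. With that treatment the result is a 35.0 kcal/mol barrier in free energy (low modes after Grimme, 1 atm) above the reactant at its lowest located minimum at ωB97M-V/def2-TZVP//B3LYP-D3(BJ)/def2-SVP in the gas phase.

The remaining choice is the standard state. The standard state of a free energy for dissolved species is a concentration of one mole per litre, in place of the pressure of one atmosphere used for gases. With the soft modes treated after Grimme, the optimised structures yield a 35.0 kcal/mol barrier in free energy (low modes after Grimme, 1 M) above the reactant at its lowest located minimum at ωB97M-V/def2-TZVP//B3LYP-D3(BJ)/def2-SVP in the gas phase. For the harmonic free energy at that concentration, this hydrogen shift has a 35.3 kcal/mol barrier in free energy (harmonic, 1 M) above the reactant at its lowest located minimum at ωB97M-V/def2-TZVP//B3LYP-D3(BJ)/def2-SVP in the gas phase.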